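`CO[C:2]1=[CH:7][C@H:4](OC(C)=O)[C:9]1=O`

Which bonds have to be made and broken here? You can read C9-C4, C2-C9, C7-C4 and C2-C7 off the labelled reaction: `CO[C:2]1=[CH:7][C@H:4](OC(C)=O)[C:9]1=O>>CO[C:2](/[CH:7]=[CH:4]\OC(C)=O)=[C:9]=O`. As drawn, from left to right, this step is an electrocyclic ring opening of a cyclobutenone to a vinylketene.

Now go through the structures with me, atom by atom. On the left you have a ring of four carbon atoms, with one carbon-carbon double bond and one ketone carbonyl group in it. Which atoms make up that ring? They are C2, C7, C4 and C9, joined in that order, with C9 bonded back to C2. C2 and C7 share the double bond, C9 is the carbonyl carbon, and C4 is the one saturated ring atom, a stereocentre as drawn.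

Which bond goes? C9-C4 breaks. No pair of atoms that is unbonded on the left is bonded on the right, so the other three bonds keep their atoms and change their order. C2-C9 rises to a double bond. With the oxygen on C9, that gives the ketene unit, running from C2 through C9 to that oxygen. C7-C4 rises to a double bond. C2-C7 drops to a single bond. So the ring is gone on the right, and you are looking at an open chain of carbon atoms, C9, C2, C7 and C4.

What sits on these atoms? C2 bears a methoxy group on both sides of the arrow, and on the right that group stands directly on the ketene carbon C2. C7 bears one hydrogen on both sides. C4 bears one hydrogen and an acetoxy group, attached through its ester oxygen, and it keeps both of them. C4 is therefore one end of the breaking bond and carries the acetoxy group, while C9, the other end, carries the carbonyl oxygen. And the product's alkene? C7-C4 is drawn as a Z double bond, with C2 and the acetoxy oxygen on the same side of it. C4 has become an alkene carbon, the terminal carbon of the vinyl group on the ketene.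

Counted from the minimum at the reactant end of the path, the energies are electronic, at B3LYP-D3(BJ)/def2-SVP in the gas phase; how far a bond has come is measured by the share made of its change in Wiberg bond order from end to end of the path. The step has a barrier of 37.4 kcal/mol and a reaction energy of +6.8 kcal/mol. The saddle point has C9-C4 at 2.23 Å (bond order 0.35). There the breaking bond has come 66% of its way; in its class, 632 steps computed alike, the median is 59% and eight of ten lie between 56% and 63%: this step lies over the upper end of that span. Halved at the median of their reaction energies, -1.5 kcal/mol, these steps show a median of 58% at the saddle points of the half with the lower reaction energies and of 60% in the other half: in this class the bonds have come less far at the saddle points of the steps with the lower reaction energies; this step is of the half with the higher reaction energies. Its class beside two others computed alike, in the order of their median reaction energies; each gives that median and the median of how far the bonds have come at the saddle points: a 1,3-dipolar cycloaddition of a nitrile sulfide to an alkene, 410 steps: -33.6 kcal/mol, 27%; a six-electron ring closure of a dienylketene to a cyclohexa-2,4-dienone, 94 steps: -28.2 kcal/mol, 28%; this step's class, 632 steps: -1.5 kcal/mol, 59%. At the more reliable ωB97M-V/def2-TZVP the median reaction energy for the 1,3-dipolar cycloaddition of a nitrile sulfide to an alkene would be about -44 kcal/mol in place of -33.6 kcal/mol.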